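`CCOC(=O)c1cccc(-[c:3]2[n:9][s:8][c:5](=O)[o:6]2)c1`

How does this five-membered ring give up carbon dioxide, and which of its bonds lets go first?

Let us start with what the drawing tells us, before any numbers. The ring has five members: two carbons, a nitrogen, a sulfur and an oxygen. C3 carries the aryl ring, and that aryl ring bears an ethyl ester group in the meta position. The ring neighbours of C3 are N9 and O6. C5 carries an exocyclic carbonyl oxygen, and its ring neighbours are S8 and O6. N9 and S8 are bonded to each other.

The step as drawn is `CCOC(=O)c1cccc(-[c:3]2[n:9][s:8][c:5](=O)[o:6]2)c1>>CCOC(=O)c1cccc([C:3]#[N+:9][S-:8])c1.O=[C:5]=[O:6]`.

The step drawn here, read from left to right, is a loss of carbon dioxide from a 1,3,4-oxathiazol-2-one to a nitrile sulfide.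

Two ring bonds break, C3-O6 and S8-C5, while C5-O6 rises to a double bond and C3-N9 to a triple bond.

Now, what would one expect from these structures alone? A forecaster would expect S8-C5 to go first. The forecaster reasoned that S8-C5 was the weaker bond and that sulfur would readily carry a negative charge. The forecaster argued that conjugation at C3 would hold C3-O6 in place until the sulfur end had let go. The forecaster judged that the two fragments would gain their stabilisation only when both bonds were almost gone, so the transition state should sit late. The forecaster pictured one continuous passage through a single saddle point, so the path should run in one stage. The forecaster reasoned that the whole cost would lie in breaking two ring bonds, and that nothing forming between the fragments would offset it.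

With that in mind, let us walk along the path, and two conventions come along with us. Barriers are counted from the minimum at the reactant end of the path; unless something else is named they are given in electronic energy, in the gas phase, at B3LYP-D3(BJ)/def2-SVP. We will also watch how the bonds change, and the bond orders are of Wiberg's kind, in the IAO basis.

Look at C3-O6 and S8-C5. 1% into the stretch of the path in which the bonds change, the electronic energy at B3LYP-D3(BJ)/def2-SVP in the gas phase stands at 6.5 kcal/mol above the minimum at the reactant end of the path; C3-O6 is 1.45 Å long (bond order 0.96), S8-C5 is 1.85 Å long (0.98).

Where does the transition state lie? The transition state comes at 49% of the stretch of the path in which the bonds change. The blind forecast that the transition state would be late holds: the two breaking bonds have made 62% of their change in bond order at the transition state, on average: by that measure (under 40% early, over 60% late) it is late; where it lies on the way, in per cent of the stretch, is another measure.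

How high is the climb to that point? The climb comes out as a 41.9 kcal/mol barrier in electronic energy above the minimum at the reactant end of the path at ωB97M-V/def2-TZVP//B3LYP-D3(BJ)/def2-SVP in the gas phase. Beside it stands a 34.1 kcal/mol barrier in electronic energy above the minimum at the reactant end of the path at B3LYP-D3(BJ)/def2-SVP in the gas phase. The blind forecast of 32.0 kcal/mol for the barrier in electronic energy above the minimum at the reactant end of the path at B3LYP-D3(BJ)/def2-SVP in the gas phase came out 2.1 kcal/mol too low.

Do the two breaking bonds change together, or one after the other? The blind forecast that S8-C5 would change before C3-O6 along the path does not hold: along the path C3-O6 changes before S8-C5. C3-O6 is half changed at 33% of the stretch of the path in which the bonds change, and S8-C5 is half changed at 48% of that stretch. Turning to the shape of the path, the blind forecast that the path would run in one stage holds: along the path the bonds change in one stage.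

Now let us go back to the same two bonds, C3-O6 and S8-C5, on the far side of the saddle point. 75% into the stretch of the path in which the bonds change, the electronic energy at B3LYP-D3(BJ)/def2-SVP in the gas phase stands at 28.2 kcal/mol above the minimum at the reactant end of the path; C3-O6 is 2.29 Å long (bond order 0.07), S8-C5 is 2.46 Å long (0.25).

The point at 75% of that stretch is not the path's end: its energy stands 19.5 kcal/mol above the minimum at the product end of the path. The step as a whole has an 8.7 kcal/mol reaction energy in electronic energy between the minima at the two ends of the path at B3LYP-D3(BJ)/def2-SVP in the gas phase.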